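`[CH2:5]=[O+:6][O-:1].CC1(C)CCC([OH:4])CC1`

Notes to self on this one, for rereading later. Start with what sits where. On one side is a small three-atom unit: C5 is a methylene end carrying two hydrogens, and it is doubly bonded to O6, which bears the formal plus charge. O6 is joined to O1, the terminal oxygen, which bears the formal minus charge. On the other side is an alcohol: O4 carries H4 and is attached to a carbon of a six-membered ring, and the ring carbon opposite that one carries two methyl groups.

The reaction as drawn: `[CH2:5]=[O+:6][O-:1].CC1(C)CCC([OH:4])CC1>>CC1(C)CCC([O:4][CH2:5][O:6][OH:1])CC1`.

As drawn, from left to right, this step is an addition of the O-H bond of a single water or alcohol molecule across a carbonyl oxide, computed in the gas phase.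

Now read the labels across the arrow. C5-O4 forms, O1-H4 forms, O4-H4 breaks: two bonds form and one breaks. C5-O6 drops to a single bond. In the drawn product O4 is bonded to C5, C5 to O6, O6 to O1, and the former H4 is bonded to O1, so the chain ends in a hydrogen on the old terminal oxygen. The formal charges on O6 and O1 are gone from the drawing, and the ring with its two methyl groups is the same on both sides of the arrow.

That settles the drawing, and the rest has to come from the calculation. Here the level is B3LYP-D3(BJ)/def2-SVP in the gas phase, energies are told in electronic energy and a barrier is measured from the complex of the two partners, save where something else is named. The bond orders are of Wiberg's kind, in the IAO basis.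

The three bonds to watch along the path are C5-O4, O1-H4 and O4-H4. Once 1% of the stretch of the path in which the bonds change lies behind, the electronic energy at B3LYP-D3(BJ)/def2-SVP in the gas phase has come to 1.6 kcal/mol above the complex of the two partners; C5-O4 measures 2.34 Å (bond order 0.14), O1-H4 measures 1.76 Å (0.12), O4-H4 measures 0.99 Å (0.75).

Where does the transition state lie? The transition state lies at 27% of the stretch of the path in which the bonds change.

How far have C5-O4, O1-H4 and O4-H4 moved in bond order at that saddle point? At the transition state the three forming and breaking bonds stand, on average, at 19% of their change in bond order; under 40% counts as early and over 60% as late, so it is early; the per cent of the stretch measures something else, the place on the way.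

How high is the saddle point? The climb to it comes to a 2.8 kcal/mol barrier above the complex of the two partners, in electronic energy at B3LYP-D3(BJ)/def2-SVP in the gas phase. Beside it stands a 2.1 kcal/mol barrier above the complex of the two partners, in electronic energy at ωB97M-V/def2-TZVP//B3LYP-D3(BJ)/def2-SVP in the gas phase.

H4 is the atom to follow next, passing from O4 to O1. Which of O1-H4 and O4-H4 has come further at the transition state? O1-H4 and O4-H4 are about equally far along at the transition state.

Where on the stretch does each of these two reach the middle of its change? O1-H4 has made half of its change by 47% of the stretch of the path in which the bonds change, and O4-H4 has made half of its change by 47% of that stretch.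

Do O1-H4 and O4-H4 change together or one after the other? Along the path O1-H4 and O4-H4 change together. Along the path the bonds change in one stage.

Back to all three labels, with H4 now between O4 and O1 and C5 facing O4. Once 51% of the stretch of the path in which the bonds change lies behind, the electronic energy at B3LYP-D3(BJ)/def2-SVP in the gas phase has come to 5.7 kcal/mol below the complex of the two partners; C5-O4 measures 1.85 Å (bond order 0.63), O1-H4 measures 1.12 Å (0.59), O4-H4 measures 1.37 Å (0.30).

The path goes on beyond the point at 51% of that stretch: the energy there is still 34.7 kcal/mol above the minimum at the product end of the path. The step has a reaction energy that comes to -40.4 kcal/mol between the minima at the two ends of the path, in electronic energy at B3LYP-D3(BJ)/def2-SVP in the gas phase.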